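Start with the reacting atoms in `O=c1o[cH:5][cH:1][cH:3][c:9]1Cl` and `COB(OC)[C:4]#[CH:8]`. In the ring, C9 carries the chlorine and is bonded to the carbonyl carbon. C5 carries a hydrogen and is bonded to the ring oxygen, and C1 and C3 lie between those two ends. In the other molecule, C4 carries the boron with its two methoxy groups, and C8 is the end of the triple bond, with one hydrogen.

What joins to what? Here is the whole step: `O=c1o[cH:5][cH:1][cH:3][c:9]1Cl.COB(OC)[C:4]#[CH:8]>>COB(OC)[C:4]1=[CH:8][C@@H:5]2OC(=O)[C@@:9]1(Cl)[CH:3]=[CH:1]2`. As drawn, from left to right, this step is a Diels-Alder reaction of a 2-pyrone with an alkyne. Two bonds form, C9-C4 and C5-C8. In the product, the ring oxygen and the carbonyl carbon bridge C5 and C9, while C4-C8 and C3-C1 are drawn as double bonds.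

What would you expect from these structures alone? The forecaster reasoned that the chlorine on C9 would slightly slow the diene. It reasoned that the boron group would offset this by lowering the alkyne's empty orbital. The forecaster judged alkynes to be weaker partners than alkenes, and it expected that weakness to raise the barrier. For the energy of the whole step, the forecaster reasoned that two sigma bonds replacing two pi bonds would release a great deal. It expected the loss of the planar conjugated lactone and the cost of the bicyclic bridge to take back a share of that.

So how high is the climb? Energies are given in electronic energy at ωB97M-V/def2-TZVP//B3LYP-D3(BJ)/def2-SVP in the gas phase, unless something else is named, and a barrier is counted from the separated molecules. For this saddle point, the calculation arrives at an 18.5 kcal/mol barrier in electronic energy above the separated molecules at ωB97M-V/def2-TZVP//B3LYP-D3(BJ)/def2-SVP in the gas phase. The blind forecast of 27.0 kcal/mol for the barrier in electronic energy above the separated molecules at ωB97M-V/def2-TZVP//B3LYP-D3(BJ)/def2-SVP in the gas phase was 8.5 kcal/mol too high.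

Does that number depend on the method you choose? On the geometries optimised at B3LYP-D3(BJ)/def2-SVP, the saddle point's and those of the minima on both sides, the barrier in electronic energy above the separated molecules in the gas phase comes to 11.8 kcal/mol at B3LYP-D3(BJ)/def2-SVP, 16.7 kcal/mol at M06-2X/6-311+G(d,p), 9.7 kcal/mol at PBE0-D3(BJ)/def2-SVP, 21.0 kcal/mol at ωB97X-D/def2-TZVP and 18.5 kcal/mol at ωB97M-V/def2-TZVP. Now take the level that produced the geometries as your reference. In electronic energy in the gas phase, the change from B3LYP-D3(BJ)/def2-SVP to M06-2X/6-311+G(d,p)//B3LYP-D3(BJ)/def2-SVP raises the barrier, counted from the separated molecules, by 4.9 kcal/mol. Next, in electronic energy in the gas phase, the change from B3LYP-D3(BJ)/def2-SVP to PBE0-D3(BJ)/def2-SVP//B3LYP-D3(BJ)/def2-SVP lowers the barrier, counted from the separated molecules, by 2.1 kcal/mol. Finally, in electronic energy in the gas phase, the change from B3LYP-D3(BJ)/def2-SVP to ωB97X-D/def2-TZVP//B3LYP-D3(BJ)/def2-SVP raises the barrier, counted from the separated molecules, by 9.2 kcal/mol.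

Where does the step lead? The calculation reaches a reaction energy in electronic energy between the minima at the two ends of the path at ωB97M-V/def2-TZVP//B3LYP-D3(BJ)/def2-SVP in the gas phase that comes to -26.8 kcal/mol. The same path also has a reaction energy in electronic energy between the minima at the two ends of the path at B3LYP-D3(BJ)/def2-SVP in the gas phase that comes to -22.1 kcal/mol. The two sides also show a reaction energy in electronic energy between the separate, relaxed molecules of the two sides at ωB97M-V/def2-TZVP//B3LYP-D3(BJ)/def2-SVP in the gas phase that comes to -34.4 kcal/mol. The blind forecast of -25.0 kcal/mol for the reaction energy in electronic energy between the separate, relaxed molecules of the two sides at ωB97M-V/def2-TZVP//B3LYP-D3(BJ)/def2-SVP in the gas phase was 9.4 kcal/mol too high.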